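Let me look at the drawing: `CC(C)(C)[CH:4]=[N+:7]=[N-:5].C[C:9]#[C:1]C(F)F>>CC(C)(C)[C@@H:4]1[N:7]=[N:5][C:1](C(F)F)=[C:9]1C`. C4 carries a tert-butyl group and a hydrogen. It is bonded to N7, and N7 is bonded to N5. C9 and C1 are the two carbons of the triple bond. C9 bears a methyl group. C1 bears a difluoromethyl group. Two bonds form: C4-C9 and N5-C1. That closes a ring of five atoms: C4, N7, N5, C1, C9. C4-N7 drops to a single bond and C1-C9 drops to a double bond in the product as drawn.

Now the second member. I keep the same partner, `CC#CC(F)F`, and I replace the tert-butyl group on C4 by a tert-butoxycarbonyl group: `CC(C)(C)OC(=O)[CH:4]=[N+:7]=[N-:5]`. That is the one change. It sits directly on C4, an atom that gains a bond.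

I write down what is open. What happens to the barrier? What happens to C4-C9, the new bond at the changed atom? What happens to N5-C1, the new bond at the other end of the chain? How does charge sit on the four atoms that take new bonds?

The barrier comes first. I fix my terms here: unless the sentence names something else, read every energy as electronic energy at ωB97M-V/def2-TZVP on geometries from B3LYP-D3(BJ)/def2-SVP in the gas phase and every barrier as measured from the complex of the two partners. For the swap on C4, from the tert-butyl member to the tert-butoxycarbonyl member the barrier in electronic energy above the complex of the two partners at ωB97M-V/def2-TZVP//B3LYP-D3(BJ)/def2-SVP in the gas phase goes up by 5.6 kcal/mol, from 19.0 kcal/mol to 24.6 kcal/mol. I note that and turn to the structures.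

I put the two transition states side by side. A convention for this part: bond orders are Wiberg bond orders in the IAO basis and charges are IAO charges, at B3LYP-D3(BJ)/def2-SVP. On the position along the path, the transition state is early in both members. I start at the changed atom. The bond there is C4-C9. C4-C9 at the transition state of the tert-butyl member, 2.30 Å, is longer than that bond at the transition state of the tert-butoxycarbonyl member, 2.26 Å. I commit to that and cross to the other end of the chain. N5-C1 at the transition state of the tert-butoxycarbonyl member, 2.19 Å, is shorter than that bond at the transition state of the tert-butyl member, 2.28 Å.

Now charge, atom by atom. C4 again. The charge on C4 at the transition state of the tert-butyl member, -0.14 e, is more positive than that at the transition state of the tert-butoxycarbonyl member, -0.18 e. Then C9, its partner in the new bond. The charge on C9 at the transition state of the tert-butyl member, -0.04 e, is more negative than that at the transition state of the tert-butoxycarbonyl member, 0.00 e. Then C1. The charge on C1 at the transition state of the tert-butyl member, -0.13 e, and that at the transition state of the tert-butoxycarbonyl member, -0.13 e, are about the same.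

Where does the step end? The reaction energy in electronic energy between the minima at the two ends of the path at ωB97M-V/def2-TZVP//B3LYP-D3(BJ)/def2-SVP in the gas phase for the tert-butoxycarbonyl member, -43.3 kcal/mol, is higher than that for the tert-butyl member, -54.8 kcal/mol. I also want the barriers at the level of the geometries. The tert-butyl member has a barrier for the tert-butyl member of 18.6 kcal/mol in electronic energy above the complex of the two partners at B3LYP-D3(BJ)/def2-SVP in the gas phase. The tert-butoxycarbonyl member has a barrier for the tert-butoxycarbonyl member of 23.1 kcal/mol in electronic energy above the complex of the two partners at B3LYP-D3(BJ)/def2-SVP in the gas phase.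

One atom remains: N5. It takes the bond to C1. The charge on N5 at the transition state of the tert-butyl member, -0.09 e, is more negative than that at the transition state of the tert-butoxycarbonyl member, -0.05 e. Does the charge on N5 at the transition state go along with the barrier in this pair?

In this pair the lower barrier in electronic energy above the complex of the two partners at ωB97M-V/def2-TZVP//B3LYP-D3(BJ)/def2-SVP in the gas phase goes with the more negative charge on N5 at the transition state.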